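Which groups sit on the reacting atoms? The reaction as drawn is `C[Si](C)(C)[C:2]#[CH:4].C[S:7][OH:3]>>C[Si](C)(C)[C:2](=[CH2:4])[S@:7](C)=[O:3]`. The alkyne `[CH:4]#[C:2][Si](C)(C)C` carries a trimethylsilyl group on C2 and one hydrogen on C4, its terminal carbon. The sulfenic acid `C[S:7][OH:3]` carries a methyl group on S7, and S7 is bonded to O3, which bears H3.

As drawn, from left to right, this step is a syn addition of a sulfenic acid to an alkyne over five centres, giving the vinyl sulfoxide.

Which bonds change? O3-H3 breaks, and C4-H3 forms. C2-S7 forms in the same step. The triple bond C4-C2 drops to a double bond.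

What is new in the product `[CH2:4]=[C:2]([S@:7](C)=[O:3])[Si](C)(C)C`? C2 now bears the sulfur of a sulfoxide beside its silyl group. C4 is a methylene end with two hydrogens, the former H3 one of them. S7 bears a doubly bonded O3.

Geometries from B3LYP-D3(BJ)/def2-SVP; on them electronic energies in the gas phase, barriers from the separated molecules.

This step's barrier reads 14.7 kcal/mol at B3LYP/def2-SVP and 6.7 kcal/mol at B3LYP-D3(BJ)/def2-SVP, a move by -8.0 kcal/mol.

Computed alike, 338 steps of its class show a median move of -6.4 kcal/mol; eight of ten moves range from -9.1 kcal/mol to -5.1 kcal/mol: this step lies inside that span.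

Take what B3LYP/def2-SVP gives for the barrier of a next step computed alike, add the class's median, and the result estimates the B3LYP-D3(BJ)/def2-SVP barrier within an allowance of 2.7 kcal/mol: no fewer than eight of ten counted steps lay within the allowance.

If nothing is added, this step's barrier at B3LYP/def2-SVP is 8.0 kcal/mol off the one at B3LYP-D3(BJ)/def2-SVP; the class's median added gives a sum of 8.3 kcal/mol, 1.6 kcal/mol away: within the allowance.

The 338 steps counted include this step. B3LYP-D3(BJ)/def2-SVP puts this step's barrier too low: on the same geometries ωB97M-V/def2-TZVP gives 14.6 kcal/mol.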